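`O=[C:4]=[CH:1]Cl.CC(C)=[C:6]=[O:3]`

Two new bonds have to be made: C1-C6 forms and C4-O3 forms. Two double bonds have to give way to single ones: C1-C4 drops to a single bond and C6-O3 drops to a single bond. No bond breaks outright. In `O=[C:4]=[CH:1]Cl`, C1 carries the chlorine and the hydrogen, and C4 is the carbon that also bears a doubly bonded oxygen. In `CC(C)=[C:6]=[O:3]`, C6 is the carbon between O3 and the carbon with the two methyl groups. The product `CC(C)=[C:6]1[O:3][C:4](=O)[C@@H:1]1Cl` holds a ring of four atoms: C1, C4, O3 and C6. C6 stays doubly bonded to the carbon with the two methyl groups, and C4 keeps its other oxygen as a carbonyl group.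

As drawn, from left to right, this step is a [2+2] cycloaddition of two ketenes to a 4-alkylidene beta-lactone (the diketene type).

The saddle point and the minima on both sides were optimised at B3LYP-D3(BJ)/def2-SVP, and every further level below is a single point on those optimised structures. How high is the barrier to this step, and what is its reaction energy? How far do these two numbers differ from one level to the next?

Unless something else is named, an energy here is an electronic energy at B3LYP-D3(BJ)/def2-SVP in the gas phase, and a barrier is counted from the separated molecules. On that footing the calculation finds a barrier in electronic energy above the separated molecules at B3LYP-D3(BJ)/def2-SVP in the gas phase that comes to 16.5 kcal/mol. The step as a whole carries a reaction energy in electronic energy between the separate, relaxed molecules of the two sides at B3LYP-D3(BJ)/def2-SVP in the gas phase that comes to -37.6 kcal/mol.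

A change of basis set alone comes next. The computed step now has a barrier in electronic energy above the separated molecules at B3LYP-D3(BJ)/def2-TZVP//B3LYP-D3(BJ)/def2-SVP in the gas phase that comes to 18.6 kcal/mol. Its overall change carries a reaction energy in electronic energy between the separate, relaxed molecules of the two sides at B3LYP-D3(BJ)/def2-TZVP//B3LYP-D3(BJ)/def2-SVP in the gas phase that comes to -31.3 kcal/mol. In electronic energy in the gas phase, the change from B3LYP-D3(BJ)/def2-SVP to B3LYP-D3(BJ)/def2-TZVP//B3LYP-D3(BJ)/def2-SVP raises the barrier, counted from the separated molecules, by 2.1 kcal/mol.

Two further levels share one functional and differ in basis set. The first of them yields a barrier in electronic energy above the separated molecules at B3LYP/def2-SVP//B3LYP-D3(BJ)/def2-SVP in the gas phase that comes to 22.1 kcal/mol. For the whole step, the same calculation yields a reaction energy in electronic energy between the separate, relaxed molecules of the two sides at B3LYP/def2-SVP//B3LYP-D3(BJ)/def2-SVP in the gas phase that comes to -32.9 kcal/mol. In electronic energy in the gas phase, the change from B3LYP-D3(BJ)/def2-SVP to B3LYP/def2-SVP//B3LYP-D3(BJ)/def2-SVP raises the barrier, counted from the separated molecules, by 5.5 kcal/mol. The second of them yields a barrier in electronic energy above the separated molecules at B3LYP/6-31G(d)//B3LYP-D3(BJ)/def2-SVP in the gas phase that comes to 20.6 kcal/mol. The whole step then carries a reaction energy in electronic energy between the separate, relaxed molecules of the two sides at B3LYP/6-31G(d)//B3LYP-D3(BJ)/def2-SVP in the gas phase that comes to -34.4 kcal/mol. In electronic energy in the gas phase, the change from B3LYP-D3(BJ)/def2-SVP to B3LYP/6-31G(d)//B3LYP-D3(BJ)/def2-SVP raises the barrier, counted from the separated molecules, by 4.1 kcal/mol.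

Two other functionals remain, each with its own basis set. One of these levels yields a barrier in electronic energy above the separated molecules at M06-2X/6-31G(d)//B3LYP-D3(BJ)/def2-SVP in the gas phase that comes to 18.7 kcal/mol. The whole step comes with a reaction energy in electronic energy between the separate, relaxed molecules of the two sides at M06-2X/6-31G(d)//B3LYP-D3(BJ)/def2-SVP in the gas phase that comes to -42.6 kcal/mol. In electronic energy in the gas phase, the change from B3LYP-D3(BJ)/def2-SVP to M06-2X/6-31G(d)//B3LYP-D3(BJ)/def2-SVP raises the barrier, counted from the separated molecules, by 2.1 kcal/mol. The last level yields a barrier in electronic energy above the separated molecules at ωB97X-D/def2-SVP//B3LYP-D3(BJ)/def2-SVP in the gas phase that comes to 20.2 kcal/mol. For the whole step, the calculation has a reaction energy in electronic energy between the separate, relaxed molecules of the two sides at ωB97X-D/def2-SVP//B3LYP-D3(BJ)/def2-SVP in the gas phase that comes to -42.1 kcal/mol. In electronic energy in the gas phase, the change from B3LYP-D3(BJ)/def2-SVP to ωB97X-D/def2-SVP//B3LYP-D3(BJ)/def2-SVP raises the barrier, counted from the separated molecules, by 3.7 kcal/mol. Outside that comparison, ωB97M-V/def2-TZVP, which benchmarks usually find more accurate, gives this step a reaction energy of -37.7 kcal/mol on the same geometries.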